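`C[N:4]=[C:5]=NC1CCC1.C[C:6](=[O:7])[OH:1]`

I start with what the drawing gives me. A methyl group sits on N4. C5 stands between N4 and a second nitrogen, and that nitrogen carries a cyclobutyl ring. On the other side, C6 carries a methyl group and holds both O7 and O1. H1 sits on O1. Here is the step: `C[N:4]=[C:5]=NC1CCC1.C[C:6](=[O:7])[OH:1]>>C[NH:4]/[C:5](=N/C1CCC1)[O:7][C:6](C)=[O:1]`. The step drawn here, read from left to right, is an addition of a carboxylic acid to a carbodiimide over a ring of six, giving the O-acylisourea.

Now I commit to the bonds. N4-H1 forms. C5-O7 forms. O1-H1 breaks. C6-O1 rises to a double bond. O7-C6 drops to a single bond. N4-C5 drops to a single bond.

What would one expect from these structures? The forecaster reasoned that the acid proton was quite acidic and N4 fairly basic, so H1 should move ahead of C5-O7. It reasoned that C5-O7 would be the later event. The forecaster assumed that no intermediate would lie between the two motions, so the path should pass through one saddle in a single stage. The transition state should sit roughly midway between the complex and the product. The forecaster judged that a cyclic proton shuttle should be a gentle route.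

That is the expectation. Now I walk the path myself. Unless something else is named, an energy here is an electronic energy at B3LYP-D3(BJ)/def2-SVP in the gas phase, and a barrier is counted from the complex of the two partners. The bond orders are of Wiberg's kind, in the IAO basis and the charges are IAO charges.

I watch three bonds: N4-H1, C5-O7 and O1-H1. 1% into the stretch of the path in which the bonds change, the electronic energy at B3LYP-D3(BJ)/def2-SVP in the gas phase stands at 5.0 kcal/mol above the complex of the two partners; N4-H1 is 1.63 Å long (bond order 0.18), C5-O7 is 2.49 Å long (0.03), O1-H1 is 1.02 Å long (0.67).

Where does the transition state lie? The transition state comes at 36% of the stretch of the path in which the bonds change.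

I check the same three bonds at that point. 36% into the stretch of the path in which the bonds change, the electronic energy at B3LYP-D3(BJ)/def2-SVP in the gas phase stands at 15.1 kcal/mol above the complex of the two partners; N4-H1 is 1.14 Å long (bond order 0.58), C5-O7 is 2.12 Å long (0.22), O1-H1 is 1.38 Å long (0.29).

At 36% of that stretch the path is not yet at its end: the energy there lies 18.5 kcal/mol above the minimum at the product end of the path. The calculation gives a reaction energy in electronic energy between the minima at the two ends of the path at B3LYP-D3(BJ)/def2-SVP in the gas phase that comes to -3.4 kcal/mol.

Do the bonds change together or one after the other? Along the path O1-H1 and N4-H1 change together, and along the path C5-O7 lags behind O1-H1. I want the marks for N4-H1 and C5-O7 on the stretch. N4-H1 is half changed at 32% of the stretch of the path in which the bonds change, and C5-O7 is half changed at 58% of that stretch. The blind forecast that N4-H1 would change before C5-O7 along the path holds: along the path C5-O7 lags behind N4-H1.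

As for the place of the saddle, the blind forecast that the transition state would be central holds: judged by how far the bond changes have come at the transition state, 50% on average (under 40% early, over 60% late), the transition state is central; the per cent of the stretch says where it lies on the way, which is another measure. The blind forecast that the path would run in one stage holds: the path runs in one stage.

How high is the climb? I take a barrier in electronic energy above the complex of the two partners at ωB97M-V/def2-TZVP//B3LYP-D3(BJ)/def2-SVP in the gas phase that comes to 17.4 kcal/mol. Right beside it stands a barrier in electronic energy above the complex of the two partners at B3LYP-D3(BJ)/def2-SVP in the gas phase that comes to 15.1 kcal/mol. The blind forecast of 16.0 kcal/mol for the barrier in electronic energy above the complex of the two partners at B3LYP-D3(BJ)/def2-SVP in the gas phase came out 0.9 kcal/mol too high, which counts as a hit.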